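Take the reaction as drawn and look at what sits on or next to its reacting atoms: `CC(=O)[N-:1][N+:2](C)=[CH2:3].N#CC[CH:7]=[CH2:9]>>CC(=O)[N:1]1[N:2](C)[CH2:3][C@@H:7](CC#N)[CH2:9]1`. The step drawn here, read from left to right, is a 1,3-dipolar cycloaddition of an azomethine imine to an alkene. What carries the negative charge in the first molecule? That is N1, and it bears an acetyl group. Its neighbour N2 carries the positive charge and a methyl group, and it is double-bonded to C3, a methylene end. What do you find on the second molecule? C7 and C9 are the two carbons of its double bond: C7 bears one hydrogen and the cyanomethyl group, and C9 is a methylene end. Now, which bonds change? Two new bonds form: C3-C7 joins the methylene end of the first molecule to the substituted alkene carbon, and N1-C9 joins the acetyl-bearing nitrogen to the methylene end of the alkene. C3-N2 drops to a single bond, and C7-C9 drops to a single bond. The product is a five-membered ring of N1, N2, C3, C7 and C9, with both formal charges gone, and C7 is a stereocentre as drawn. Which shape does the transition state take? It is exo. Nothing was optimised in a solvent model: the gas-phase geometries are kept, and the energy in such a model is computed on them as they are; each barrier stands above the separated molecules; one level serves throughout, B3LYP-D3(BJ)/def2-SVP, and the energies are electronic. The barrier of this step is 6.1 kcal/mol in the gas phase, 7.4 kcal/mol in a conductor-like polarizable continuum model of toluene; that makes a shift of +1.3 kcal/mol. Among the steps counted for the class, 222 in all, this change of medium moves the barrier by +1.6 kcal/mol in the median; +0.8 kcal/mol to +2.6 kcal/mol covers eight of ten steps; this step, itself counted, lies within that span. With a further step of the class in view, its barrier in the gas phase plus 1.6 kcal/mol stands for the one in the conductor-like model of toluene; the margin on that is 1.0 kcal/mol, the span's greatest distance from the median; the margin takes up the spread of the shift: how near a continuum model comes to a real solvent is another matter; the margin of this class is larger than half of its median shift (1.0 kcal/mol against 1.6 kcal/mol): in eight of ten counted steps the barrier shifts the same way, by +0.8 kcal/mol at one end and +2.6 kcal/mol at the other. For the step at hand, 6.1 kcal/mol plus 1.6 kcal/mol gives 7.7 kcal/mol; the barrier computed in the conductor-like model of toluene is 7.4 kcal/mol, and that leaves 0.3 kcal/mol, inside the margin; with nothing added the gap would be 1.3 kcal/mol.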